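`O=C[C:9]([CH:6]=[CH2:5])=[CH2:4].C[C:7](c1ccco1)=[S:1]>>C[C@:7]1(c2ccco2)[CH2:4][C:9](C=O)=[CH:6][CH2:5][S:1]1`

`O=C[C:9]([CH:6]=[CH2:5])=[CH2:4].C[C:7](c1ccccc1)=[S:1]>>C[C@:7]1(c2ccccc2)[CH2:4][C:9](C=O)=[CH:6][CH2:5][S:1]1`

The two reactions drawn here belong to one class: read from left to right, each is a hetero-Diels-Alder reaction of a diene with a thiocarbonyl compound.

Both reactions start from one and the same diene, a butadiene chain running C4, C9, C6, C5, with double bonds C4-C9 and C6-C5 and a formyl group on the inner carbon C9. Its partner in each case is a thiocarbonyl compound in which C7 carries a double bond to the sulfur atom S1 and a methyl group. Two bonds form in both reactions: C4-C7 joins the methylene end C4 of the diene to the thiocarbonyl carbon, and C5-S1 joins the other methylene end to sulfur. No bond breaks outright as drawn. C7-S1 drops to a single bond, as do C4-C9 and C6-C5, while C9-C6 rises to a double bond.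

One group separates the two reactions, the third substituent on C7. In the 2-furyl member it is a furan ring attached through the carbon next to its ring oxygen; in the phenyl member it is a benzene ring. This group stands directly on C7, an atom that gains a bond in the reaction.

Each product is a six-membered ring running S1, C5, C6, C9, C4, C7, with the formyl group still on C9. C7, now a ring carbon, holds the methyl group and the 2-furyl or phenyl group, and is drawn with one defined configuration.

Both members' barriers are counted from the separated molecules; electronic energy and the gas phase apply to every barrier here; at 1.0 kcal/mol or less a gap counts as too close to call; each structure is the one optimised at B3LYP-D3(BJ)/def2-SVP, whatever the level of its energy. Each member's transition state is the exo one; the endo paths are not compared here.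

At B3LYP-D3(BJ)/def2-SVP, the 2-furyl member has a barrier of 6.7 kcal/mol and the phenyl member one of 5.1 kcal/mol: the phenyl member has the lower barrier, by 1.6 kcal/mol.

The 2-furyl member comes to a barrier of 12.4 kcal/mol at ωB97M-V/def2-TZVP, the phenyl member to one of 11.3 kcal/mol; the gap is 1.1 kcal/mol, and the lower barrier is the phenyl member's.

Set against B3LYP-D3(BJ)/def2-SVP, ωB97M-V/def2-TZVP moves the 2-furyl member's barrier by +5.7 kcal/mol and the phenyl member's by +6.2 kcal/mol; the gap, the phenyl member's barrier less the 2-furyl member's, goes from -1.6 kcal/mol to -1.1 kcal/mol: a move of 0.5 kcal/mol.

Across 80 counted pairs of 107 reactions in this class, the same change of level moves a barrier by 6.3 kcal/mol in the median and a pair's gap by 0.4 kcal/mol, sizes without sign; eight of ten gaps move by 0.8 kcal/mol or less; taken over the 57 pairs whose gap is called at B3LYP-D3(BJ)/def2-SVP: the same order at ωB97M-V/def2-TZVP in 50, the other order in none, too close to call in 7; this pair is among those counted.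

Where a further pair of the class comes in, the gap at B3LYP-D3(BJ)/def2-SVP carries over to ωB97M-V/def2-TZVP as it is, within 0.8 kcal/mol in eight cases of ten; the barriers themselves move at least twice as far: 6.3 kcal/mol in the median against 0.4 kcal/mol; these numbers leave aside how near either level comes to the truth.

This pair's gap moves by 0.5 kcal/mol, within the allowance of 0.8 kcal/mol; and the order stands: the lower barrier is the phenyl member's at B3LYP-D3(BJ)/def2-SVP and at ωB97M-V/def2-TZVP.

How often such an estimate holds was counted on some computed cases of the class; for further cases it may hold less often.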